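Two bonds have to be made or broken in `Fc1ccc([C@H:2]([CH:1]=[CH2:8])[O:6][C:3](C(Cl)(Cl)Cl)=[NH:5])cc1>>Fc1ccc(/[CH:2]=[CH:1]/[CH2:8][NH:5][C:3](C(Cl)(Cl)Cl)=[O:6])cc1`: N5-C8 forms, and O6-C2 breaks.

The step drawn here, read from left to right, is a [3,3]-sigmatropic rearrangement of an allylic imidate to an amide (the Overman type).

What is the molecule on the left? Its carbon C2 is a stereocentre and carries one hydrogen, a phenyl ring with fluorine in the para position, the vinyl group made of C1 and C8, and the oxygen O6. O6 links C2 to C3. C3 carries a trichloromethyl group and is double-bonded to N5, and N5 bears one hydrogen.

What is the molecule on the right? It has the same atoms, joined in a new way. C3 carries the trichloromethyl group here too, now as the carbonyl carbon of the amide, with O6 as its oxygen. N5 keeps its hydrogen and stands between C3 and C8. C8 is a methylene group joined to C1, and C1 is double-bonded to C2. C2 carries one hydrogen and the fluorophenyl ring, the alkene is drawn trans, and the stereocentre at C2 is gone.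

What happens to the bonds between the two ends of the chain N5, C3, O6, C2, C1, C8? C3-O6 rises to a double bond, and N5-C3 drops to a single bond. On the other side of the chain, C2-C1 rises to a double bond, and C1-C8 drops to a single bond.

Which groups stand at the reacting atoms? The fluorophenyl ring stands on C2, the carbon that gives up O6. C8, the carbon that takes up N5, carries two hydrogens at both ends of the step. The trichloromethyl group stands on C3, between N5 and O6. C1 carries one hydrogen on both sides of the arrow.

What shape do these atoms take on the way across? At the saddle point the reacting atoms form a ring of six atoms, and its shape is a chair.

Counted from the minimum at the reactant end of the path, the energies are electronic, at B3LYP-D3(BJ)/def2-SVP in the gas phase; how far a bond has come is measured by the share made of its change in Wiberg bond order from end to end of the path. The barrier comes to 24.8 kcal/mol, the reaction energy to -23.6 kcal/mol. The saddle point has N5-C8 at 2.40 Å (bond order 0.20) and O6-C2 at 2.03 Å (bond order 0.33). On the mean the two forming and breaking bonds have come 41% of their way at the saddle point; the 221 steps of its class computed alike show a median of 44%, eight of ten between 41% and 47%: this step lies at the lower edge of that span, within a point of its end. Cut in two at their median reaction energy, -20.4 kcal/mol, these steps part so: the more downhill half has its saddle points at a median of 43%, the other half at 46%: 3 points apart, the more downhill half the less far along, but step by step the tie is weak (a correlation of +0.46 between reaction energy and progress; under +0.50): in this class the two halves do not part clearly; this step is of the more downhill half. Its class beside two others computed alike, in the order of their median reaction energies; each gives that median and the median of how far the bonds have come at the saddle points: 263 steps of the kind a 1,3-dipolar cycloaddition of an azomethine ylide to an alkene: -43.1 kcal/mol, 26%; this step's own class, 221 steps: -20.4 kcal/mol, 44%; 113 steps of the kind a loss of dihydrogen from a cyclohexa-1,4-diene to an arene: -2.4 kcal/mol, 48%. Over the steps of this step's class the bond in N5-C8's place is the further along at the saddle point in 0 of every 100, the one in O6-C2's place in 94; in 6 the two are level or no call can be made; in this step O6-C2 is the further along. Eight of ten or more of the steps of this step's class keep within 3 points of its median; allow for as much on a next step of the class. With the geometries unchanged, a better level, ωB97M-V/def2-TZVP, gives this step a barrier of 32.0 kcal/mol and a reaction energy of -19.3 kcal/mol. At ωB97M-V/def2-TZVP the median reaction energy for this step's class would be about -17 kcal/mol in place of -20.4 kcal/mol. At ωB97M-V/def2-TZVP the median reaction energy for the 1,3-dipolar cycloaddition of an azomethine ylide to an alkene would be about -52 kcal/mol in place of -43.1 kcal/mol.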